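Question: for the ring-forming addition of `[CH2:1]=[CH:6]/[CH:5]=[CH:3]/Cl` to `[CH2:4]=[C:7](Cl)C(=O)OC`, how does the computed barrier depend on the level at which the energy is evaluated?

Two bonds have to be made, and the drawn structures show no bond that is broken outright. C1-C4 forms between the methylene end of the chlorodiene and the methylene end of the acrylate. C3-C7 forms between the chlorine-bearing carbon of the chlorodiene and the carbon that carries both chlorine and the ester group. Within the four-carbon unit, C1-C6 drops to a single bond, C5-C3 drops to a single bond, and C6-C5 rises to a double bond. In the other molecule, C4-C7 drops to a single bond. The labelled equation is `Cl/[CH:3]=[CH:5]/[CH:6]=[CH2:1].COC(=O)[C:7](Cl)=[CH2:4]>>COC(=O)[C@:7]1(Cl)[C@H:3](Cl)[CH:5]=[CH:6][CH2:1][CH2:4]1`, and the product `COC(=O)[C@@]1(Cl)CCC=C[C@H]1Cl` holds a ring of six carbons with the two chlorine-bearing carbons as neighbours.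

At the saddle point the reacting atoms form a ring of six atoms, the approach is endo, and the chlorodiene is s-cis. The saddle point and the minima on both sides were optimised at B3LYP-D3(BJ)/def2-SVP in the gas phase; every other level is a single point on those structures.

What is open can be put as questions. How high is the barrier at the level of the geometries? What does going to each of the other four levels do to it, and by how much? An energy is now needed, and the convention comes with it: barriers are counted from the separated molecules; unless something else is named they are given in electronic energy, in the gas phase, at B3LYP-D3(BJ)/def2-SVP.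

The shifts come ahead of the barriers themselves, one level after another. For the first change of level, set against B3LYP-D3(BJ)/def2-SVP, PBE0-D3(BJ)/def2-SVP//B3LYP-D3(BJ)/def2-SVP lowers the barrier, counted from the separated molecules, by 1.5 kcal/mol, both in electronic energy in the gas phase. Next in the order of names, set against B3LYP-D3(BJ)/def2-SVP, ωB97X-D/def2-SVP//B3LYP-D3(BJ)/def2-SVP raises the barrier, counted from the separated molecules, by 5.4 kcal/mol, both in electronic energy in the gas phase. With the next basis set, set against B3LYP-D3(BJ)/def2-SVP, ωB97X-D/6-311+G(d,p)//B3LYP-D3(BJ)/def2-SVP raises the barrier, counted from the separated molecules, by 7.6 kcal/mol, both in electronic energy in the gas phase. For the remaining level, set against B3LYP-D3(BJ)/def2-SVP, ωB97X-D/def2-TZVP//B3LYP-D3(BJ)/def2-SVP raises the barrier, counted from the separated molecules, by 9.7 kcal/mol, both in electronic energy in the gas phase.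

Now the barriers, in the same order. The starting value of the comparison is a barrier of 7.6 kcal/mol in electronic energy above the separated molecules at B3LYP-D3(BJ)/def2-SVP in the gas phase. The first single point yields a barrier of 6.0 kcal/mol in electronic energy above the separated molecules at PBE0-D3(BJ)/def2-SVP//B3LYP-D3(BJ)/def2-SVP in the gas phase. Then comes a barrier of 13.0 kcal/mol in electronic energy above the separated molecules at ωB97X-D/def2-SVP//B3LYP-D3(BJ)/def2-SVP in the gas phase. The calculation finds a barrier of 15.1 kcal/mol in electronic energy above the separated molecules at ωB97X-D/6-311+G(d,p)//B3LYP-D3(BJ)/def2-SVP in the gas phase. The series of barriers closes with a barrier of 17.3 kcal/mol in electronic energy above the separated molecules at ωB97X-D/def2-TZVP//B3LYP-D3(BJ)/def2-SVP in the gas phase.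

The reaction energies answer a separate question: where does the product lie relative to the two starting molecules? The optimised structures themselves give a reaction energy of -49.6 kcal/mol in electronic energy between the separate, relaxed molecules of the two sides at B3LYP-D3(BJ)/def2-SVP in the gas phase. The single points supply a reaction energy of -58.4 kcal/mol in electronic energy between the separate, relaxed molecules of the two sides at PBE0-D3(BJ)/def2-SVP//B3LYP-D3(BJ)/def2-SVP in the gas phase. After that stands a reaction energy of -54.7 kcal/mol in electronic energy between the separate, relaxed molecules of the two sides at ωB97X-D/def2-SVP//B3LYP-D3(BJ)/def2-SVP in the gas phase. The fourth entry is a reaction energy of -49.6 kcal/mol in electronic energy between the separate, relaxed molecules of the two sides at ωB97X-D/6-311+G(d,p)//B3LYP-D3(BJ)/def2-SVP in the gas phase. The fifth is a reaction energy of -45.7 kcal/mol in electronic energy between the separate, relaxed molecules of the two sides at ωB97X-D/def2-TZVP//B3LYP-D3(BJ)/def2-SVP in the gas phase.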